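Which ring of atoms carries the bonds that change? The reaction as drawn is `CS[C:8](=[S:4])[O:1][C@:5](C)(C(C)=O)[CH3:2]>>CS[C:8]([SH:4])=[O:1].CC(=O)[C:5](C)=[CH2:2]`.

As drawn, from left to right, this step is a Chugaev elimination.

Six atoms react: S4, C8, O1, C5, C2 and H2. Read in that order and back to S4, they form the ring of the reacting atoms at the saddle point.

What does the starting molecule hold at these atoms? It is one neutral molecule in two parts, joined through O1. On one side stands C8, which bears the doubly bonded sulfur S4, the singly bonded O1 and a methylthio group. On the other side stands C5, which carries no hydrogen: its four bonds go to O1, to C2, to a methyl group and to an acetyl group. C2 is itself a methyl carbon, and H2 is one of its three hydrogens. The methylthio group on C8 and the methyl and acetyl groups on C5 keep their bonds throughout the step.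

Which bonds change? H2-S4 forms, and it is the one new bond. H2-C2 breaks, and C5-O1 breaks. C2-C5 rises to a double bond, O1-C8 rises to a double bond, and C8-S4 drops to a single bond.

What comes out of the step? Two neutral molecules stand where there was one. In the first, C8 bears a carbonyl oxygen, a thiol sulfur and the methylthio group. In the second, C2 is a methylene end on a carbon-carbon double bond, and C5 holds the methyl and acetyl groups.

Both barriers count from the reactant at its lowest located minimum, at B3LYP-D3(BJ)/def2-SVP in the gas phase, with geometries and harmonic frequencies of that level; in this class one molecule passes through the saddle point.

Vibrations keep half a quantum each even at absolute zero: the zero-point energy; its change on the way to the saddle point goes into the barrier.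

In electronic energy 29.7 kcal/mol, with zero-point energy 26.6 kcal/mol: this reaction's correction comes to -3.1 kcal/mol.

In the 109 reactions counted for this class the median correction is -4.5 kcal/mol, four in five from -5.2 kcal/mol to -3.6 kcal/mol.

What to try on a further reaction of the class: take off 4.5 kcal/mol, allow a margin of 0.9 kcal/mol; at least four cases in five stayed inside that.

Here: 25.2 kcal/mol with the median correction, 26.6 kcal/mol by the calculation: 1.4 kcal/mol apart, outside the margin.

How often such an estimate holds was counted on some computed cases of the class; for further cases it may hold less often.

B3LYP-D3(BJ)/def2-SVP puts this step's electronic barrier too low: on the same geometries ωB97M-V/def2-TZVP gives 37.7 kcal/mol.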